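`[CH2:7]=[N+:9]=[N-:3].CS(=O)(=O)[C:4](C)=[CH2:6]>>CS(=O)(=O)[C@:4]1(C)[N:3]=[N:9][CH2:7][CH2:6]1`

`[CH2:7]=[N+:9]=[N-:3].C[C:4]([N+](=O)[O-])=[CH2:6]>>C[C@@:4]1([N+](=O)[O-])[N:3]=[N:9][CH2:7][CH2:6]1`

The two reactions drawn here belong to one class: read from left to right, each is a 1,3-dipolar cycloaddition of a diazo compound to an alkene.

Same in both: diazomethane, a three-atom chain C7-N9-N3, with a methylene carbon at C7, the formally positive nitrogen N9 in the middle and the formally negative nitrogen N3 at the end. Also the same: the alkene skeleton, C4 double-bonded to C6, where C6 is a bare methylene end and C4 carries a methyl group. Two bonds form in each reaction: C7-C6 forms between the diazo carbon and the methylene end of the alkene, and N3-C4 forms between the terminal nitrogen and the substituted alkene carbon. C7-N9 drops to a single bond, and C6-C4 drops to a single bond. The one change sits on C4, an atom that gains a bond: the methylsulfonyl member has a methylsulfonyl group there, attached through sulfur, and the nitro member has a nitro group, attached through its formally positive nitrogen. Each product is a five-membered ring, running C4, N3, N9, C7, C6, with a nitrogen-nitrogen double bond between N3 and N9. C7 and C6 are ring methylene carbons. C4 is a ring carbon bonded to N3, C6, the methyl group and the varied group.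

A barrier means, for both members, the height above the separated molecules; the energies in both media rest on the geometries optimised in the gas phase; all barriers here are electronic energies from one level, B3LYP-D3(BJ)/def2-SVP; at 1.0 kcal/mol or less a gap counts as too close to call.

In the gas phase, the methylsulfonyl member has a barrier of 7.6 kcal/mol and the nitro member one of 5.6 kcal/mol: the two lie 2.0 kcal/mol apart, and the nitro member has the lower barrier.

The methylsulfonyl member's barrier stands at 8.1 kcal/mol and the nitro member's at 3.5 kcal/mol in a conductor-like polarizable continuum model of acetonitrile; the gap is 4.6 kcal/mol, and the lower barrier is the nitro member's.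

The barriers move by +0.5 kcal/mol for the methylsulfonyl member and by -2.1 kcal/mol for the nitro member between the gas phase and the conductor-like model of acetonitrile; with its sign, as the nitro member's barrier less the methylsulfonyl member's, the gap reads -2.0 kcal/mol and then -4.6 kcal/mol: a move of 2.6 kcal/mol.

For the 120 pairs counted in this class, which 137 reactions make up, the median size of a barrier's move is 0.8 kcal/mol, that of a gap's move 0.5 kcal/mol; 1.1 kcal/mol or less holds for eight of ten gaps; where the gap is called in the gas phase, in 100 pairs, the order holds in the conductor-like model of acetonitrile in 95, turns in none and is too close to call in 5; this pair is among those counted.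

Turning to a further pair of the class, the gap in the gas phase carries over to the conductor-like model of acetonitrile as it is, within 1.1 kcal/mol in eight cases of ten; a single barrier moves further, though by less than twice as much: 0.8 kcal/mol in the median against 0.5 kcal/mol; how true the continuum model is lies outside these numbers.

With 2.6 kcal/mol, the move of this pair's gap lies beyond the 1.1 kcal/mol that eight of ten keep; the pair's order holds: the nitro member has the lower barrier in the gas phase and in the conductor-like model of acetonitrile.

How often such an estimate holds was counted on some computed cases of the class; for further cases it may hold less often.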